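`CO/[CH:7]=[CH:8]/[CH:5]=[CH:3]/C.C[CH:9]=[O:6]`

Six atoms make up the ring in which the bonds change at the saddle point: C7, C8, C5 and C3 of the diene `C/C=C/C=C/OC`, and C9 and O6 of the aldehyde `CC=O`. The labelled structures, `CO/[CH:7]=[CH:8]/[CH:5]=[CH:3]/C.C[CH:9]=[O:6]>>CO[C@H:7]1[CH:8]=[CH:5][C@@H:3](C)[O:6][C@H:9]1C`, tell what has to happen. C7 carries the methoxy group and C3 a methyl group; C9 is the carbonyl carbon and also bears a methyl group. The bond C7-C9 forms, and the bond C3-O6 forms. C7-C8 drops to a single bond, C5-C3 drops to a single bond, and C9-O6 drops to a single bond. C8-C5 rises to a double bond. The product `CO[C@H]1C=C[C@@H](C)O[C@H]1C` is a six-membered heterocycle with one oxygen atom and one remaining double bond. The transition state has the endo shape.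

How high is the saddle point above the two molecules, and what does the ring closure give back? For the energies, barriers are counted from the separated molecules; unless something else is named they are given in electronic energy, in the gas phase, at B3LYP-D3(BJ)/def2-SVP. The geometry's own level yields a 21.7 kcal/mol barrier in electronic energy above the separated molecules at B3LYP-D3(BJ)/def2-SVP in the gas phase. The product side stands at a -19.0 kcal/mol reaction energy in electronic energy between the separate, relaxed molecules of the two sides at B3LYP-D3(BJ)/def2-SVP in the gas phase.

What does the same step cost when the dispersion term is left out? Single points on the optimised structures give a 29.7 kcal/mol barrier in electronic energy above the separated molecules at B3LYP/def2-SVP//B3LYP-D3(BJ)/def2-SVP in the gas phase. Stated as a difference, at B3LYP-D3(BJ)/def2-SVP, in electronic energy, the D3(BJ) dispersion term lowers the barrier, counted from the separated molecules, by 8.0 kcal/mol.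

What do the other levels give on the same structures? Next in the series comes a 23.6 kcal/mol barrier in electronic energy above the separated molecules at M06-2X/6-31G(d)//B3LYP-D3(BJ)/def2-SVP in the gas phase. Against the geometry's own level, going from B3LYP-D3(BJ)/def2-SVP to M06-2X/6-31G(d)//B3LYP-D3(BJ)/def2-SVP, in electronic energy in the gas phase, raises the barrier, counted from the separated molecules, by 1.9 kcal/mol. The reaction energy is then a -26.8 kcal/mol reaction energy in electronic energy between the separate, relaxed molecules of the two sides at M06-2X/6-31G(d)//B3LYP-D3(BJ)/def2-SVP in the gas phase. With the second basis set the calculation finds a 27.1 kcal/mol barrier in electronic energy above the separated molecules at M06-2X/def2-TZVP//B3LYP-D3(BJ)/def2-SVP in the gas phase. Here going from B3LYP-D3(BJ)/def2-SVP to M06-2X/def2-TZVP//B3LYP-D3(BJ)/def2-SVP, in electronic energy in the gas phase, raises the barrier, counted from the separated molecules, by 5.4 kcal/mol. It comes with a -21.5 kcal/mol reaction energy in electronic energy between the separate, relaxed molecules of the two sides at M06-2X/def2-TZVP//B3LYP-D3(BJ)/def2-SVP in the gas phase.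

Two levels remain. One of them has a 27.0 kcal/mol barrier in electronic energy above the separated molecules at ωB97X-D/6-311+G(d,p)//B3LYP-D3(BJ)/def2-SVP in the gas phase, and going from B3LYP-D3(BJ)/def2-SVP to ωB97X-D/6-311+G(d,p)//B3LYP-D3(BJ)/def2-SVP, in electronic energy in the gas phase, raises the barrier, counted from the separated molecules, by 5.4 kcal/mol. The other has a 26.7 kcal/mol barrier in electronic energy above the separated molecules at ωB97M-V/def2-TZVP//B3LYP-D3(BJ)/def2-SVP in the gas phase. For it, going from B3LYP-D3(BJ)/def2-SVP to ωB97M-V/def2-TZVP//B3LYP-D3(BJ)/def2-SVP, in electronic energy in the gas phase, raises the barrier, counted from the separated molecules, by 5.1 kcal/mol.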